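Here is the step on the board: `C/[CH:5]=[CH:1]\[CH:3]=[CH2:9].C1COC([CH:6]=[O:8])O1>>C[C@H:5]1[CH:1]=[CH:3][CH2:9][C@H:6](C2OCCO2)[O:8]1`. C5 carries a methyl group and stands at one end of the diene, and C9 is the methylene end. Across from them, C6 is the aldehyde carbon, double-bonded to O8 and attached to a five-membered ring that holds two oxygens. As drawn, from left to right, this step is a hetero-Diels-Alder reaction of a diene with a heterodienophile. Two bonds form, C9-C6 and C5-O8, closing a six-membered ring that holds O8. In the same step C3-C1 rises to a double bond, and C9-C3, C1-C5 and C6-O8 each drops to a single bond. The saddle point between the two ends is the endo one.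

How high does this saddle point stand above the two molecules? What does each kind of energy make of that barrier, and what does each level make of it on the same geometries?

Before any energy goes on the board, we fix our terms: here the level is ωB97M-V/def2-TZVP//B3LYP-D3(BJ)/def2-SVP in the gas phase, energies are told in electronic energy and a barrier is measured from the separated molecules, save where something else is named. For the bare barrier the calculation gives a barrier of 22.9 kcal/mol above the separated molecules, in electronic energy at ωB97M-V/def2-TZVP//B3LYP-D3(BJ)/def2-SVP in the gas phase. Zero-point energy comes in next, and we write down a barrier of 25.1 kcal/mol above the separated molecules, in electronic energy with zero-point energy at ωB97M-V/def2-TZVP//B3LYP-D3(BJ)/def2-SVP in the gas phase. Enthalpy then brings us to a barrier of 24.0 kcal/mol above the separated molecules, in enthalpy at ωB97M-V/def2-TZVP//B3LYP-D3(BJ)/def2-SVP in the gas phase. With free energy the calculation arrives at a barrier of 38.9 kcal/mol above the separated molecules, in free energy (harmonic, 1 atm) at ωB97M-V/def2-TZVP//B3LYP-D3(BJ)/def2-SVP in the gas phase.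

Now the soft vibrations. The treatment of low modes after Grimme places each vibration's entropy between that of a harmonic oscillator and that of a free rotor, closer to the rotor the softer the vibration, and it leaves zero-point energy and enthalpy harmonic. That treatment gives us a barrier of 39.3 kcal/mol above the separated molecules, in free energy (low modes after Grimme, 1 atm) at ωB97M-V/def2-TZVP//B3LYP-D3(BJ)/def2-SVP in the gas phase. Changing the standard state, we write a barrier of 37.0 kcal/mol above the separated molecules, in free energy (harmonic, 1 M) at ωB97M-V/def2-TZVP//B3LYP-D3(BJ)/def2-SVP in the gas phase. The low modes at that same standard state give a barrier of 37.4 kcal/mol above the separated molecules, in free energy (low modes after Grimme, 1 M) at ωB97M-V/def2-TZVP//B3LYP-D3(BJ)/def2-SVP in the gas phase.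

Now we keep the structures and change the method: with the saddle point and the minima on both sides kept as optimised at B3LYP-D3(BJ)/def2-SVP, the barrier in electronic energy above the separated molecules in the gas phase comes to 16.2 kcal/mol at B3LYP-D3(BJ)/def2-SVP, 25.5 kcal/mol at B3LYP/6-31G(d), 16.0 kcal/mol at B3LYP-D3(BJ)/6-31G(d), 19.9 kcal/mol at ωB97X-D/def2-SVP and 22.9 kcal/mol at ωB97M-V/def2-TZVP. Taking each against the level of the geometry, we start with the first shift: from B3LYP-D3(BJ)/def2-SVP to B3LYP/6-31G(d)//B3LYP-D3(BJ)/def2-SVP the barrier, counted from the separated molecules, rises by 9.3 kcal/mol; both barriers are in electronic energy in the gas phase. With dispersion terms kept in the same functional, from B3LYP-D3(BJ)/def2-SVP to B3LYP-D3(BJ)/6-31G(d)//B3LYP-D3(BJ)/def2-SVP the barrier, counted from the separated molecules, moves by 0.2 kcal/mol: the two values count as about the same; both barriers are in electronic energy in the gas phase. On the same basis set, from B3LYP-D3(BJ)/def2-SVP to ωB97X-D/def2-SVP//B3LYP-D3(BJ)/def2-SVP the barrier, counted from the separated molecules, rises by 3.7 kcal/mol; both barriers are in electronic energy in the gas phase.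

Where does the step lead, once the ring stands closed in `C[C@H]1C=CC[C@H](C2OCCO2)O1`? The step has a reaction energy of -27.4 kcal/mol between the minima at the two ends of the path, in electronic energy at B3LYP-D3(BJ)/def2-SVP in the gas phase. It also has a reaction energy of -30.0 kcal/mol between the minima at the two ends of the path, in electronic energy at ωB97M-V/def2-TZVP//B3LYP-D3(BJ)/def2-SVP in the gas phase.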